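The 3-furyl member: `c1ccc([C:3]2=[N:2][C@H:8](c3ccoc3)[CH2:7]2)cc1>>c1ccc([C:3](/[N:2]=[CH:8]/c2ccoc2)=[CH2:7])cc1`

The trifluoromethoxy member: `FC(F)(F)O[C@H:8]1[CH2:7][C:3](c2ccccc2)=[N:2]1>>FC(F)(F)O/[CH:8]=[N:2]/[C:3](c1ccccc1)=[CH2:7]`

The two reactions shown share their class: either one, taken from left to right as drawn, is a four-electron ring opening of a 1-azetine.

The single change between the two structures is the group on C8: the 3-furyl member has a furan ring there, attached through one of its ring carbons, and the trifluoromethoxy member has a trifluoromethoxy group, attached through its oxygen. Apart from that group, the drawings match, so one account of the bonds covers the 3-furyl member and the trifluoromethoxy member alike.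

Left-hand side, each time: one molecule with a four-membered ring. The ring atoms, in drawn order, are C3, N2, C8 and C7. C3 and N2 share the ring double bond; C7 is a methylene carbon; C8 has one hydrogen plus the group.

Right-hand side, each time: one open-chain molecule, with the ring gone. The chain runs C7, C3, N2, C8, and C7 is now a methylene end. Bond changes: C7-C8 breaks, and no new pair of atoms is joined. C7-C3 rises to a double bond, N2-C8 rises to a double bond, and C3-N2 drops to a single bond.

Where the group sits: directly on C8 on both sides, so on an atom whose bonds change. On the left, C8 is one end of the bond that breaks, bonded to both N2 and C7. On the right, C8 is the end of the chain, double-bonded to N2, and carries the group and its one hydrogen.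

Gas phase and electronic energy are common to the four reaction energies; both reaction energies are defined alike: the difference between the reactant and the product, each at its lowest located minimum, with the left-hand side subtracted; the structures of reactants and products were optimised once, at B3LYP-D3(BJ)/def2-SVP, and both levels use them; lower means more negative or less positive, and a lower member is named only where the two differ by more than 1.0 kcal/mol.

At B3LYP/def2-SVP the reaction energy of the 3-furyl member is -7.3 kcal/mol and that of the trifluoromethoxy member -5.7 kcal/mol; the 3-furyl member's reaction energy is the lower of the two, by 1.6 kcal/mol.

Taken at B3LYP-D3(BJ)/def2-SVP, the reaction energy is -7.5 kcal/mol in the 3-furyl member's case and -6.8 kcal/mol in the trifluoromethoxy member's: too close to call, the difference being 0.7 kcal/mol.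

On paper, the trifluoromethoxy member's reaction forwards and the 3-furyl member's backwards add up to an exchange, whose energy is the trifluoromethoxy member's reaction energy less the 3-furyl member's.

From B3LYP/def2-SVP to B3LYP-D3(BJ)/def2-SVP, -0.2 kcal/mol is the shift of the 3-furyl member's reaction energy and -1.1 kcal/mol that of the trifluoromethoxy member's; the difference was +1.6 kcal/mol and becomes +0.7 kcal/mol: a change of 0.9 kcal/mol.

In this class, where 399 pairs of 336 reactions are counted, signs aside, the median is 1.0 kcal/mol for a reaction energy's shift and 0.3 kcal/mol for a difference's change, and 0.7 kcal/mol bounds the change in eight pairs out of ten; a lower member can be named at B3LYP/def2-SVP in 312 pairs: at B3LYP-D3(BJ)/def2-SVP the same member is lower in 297, the other in 1, and the call is too close in 14; that count includes this pair.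

If the pair is a new one of this class, take the difference at B3LYP-D3(BJ)/def2-SVP to be its value at B3LYP/def2-SVP: within 0.7 kcal/mol of that value eight times out of ten; the ranking is kept in 297 of 312 ranked pairs; for a single reaction energy the median shift is 1.0 kcal/mol, two times the difference's 0.3 kcal/mol or more; agreement between the two settings is counted; the accuracy of either level is a separate matter.

The rule, applied to this pair, misses by 0.9 kcal/mol, outside the 0.7 kcal/mol allowed; and a ranking is possible at B3LYP/def2-SVP (the 3-furyl member lower) but not at B3LYP-D3(BJ)/def2-SVP.

How often such an estimate holds was counted on some computed cases of the class; for further cases it may hold less often.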